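The bonds that form and break come first for me, and I read them straight off this step: `Clc1cccc(CNc2ccc([CH:4]=[O:7])nc2)c1.[MnH:6]<-1<-2(<-[C-]#[O+])(<-[NH:3](CC[P:1]1(C(C)C)C(C)C)CC[P:8]2(C(C)C)C(C)C)<-[C-]#[O+]>>[Mn+:6]<-1<-2(<-[C-]#[O+])(<-[P:1](C(C)C)(C(C)C)CC[NH:3]1CC[P:8]2(C(C)C)C(C)C)<-[C-]#[O+].Clc1cccc(CNc2ccc([CH2:4][O-:7])nc2)c1`. As the drawing has it, C4-H6 forms while Mn6-H6 breaks. The step is a hydride transfer from manganese to a carbonyl carbon, which gives an ion pair. Now I look at the metal. At the start Mn6 bears two carbon monoxide ligands and an amine pincer with two diisopropylphosphino arms. H6 sits on Mn6, and H3 sits on N3 of the pincer. Both energies and geometries are those of OrbMol v2, which is a neural network potential. The other partner is an aldehyde on a pyridine ring, with C4 as its carbon and O7 as its oxygen. An amino group on that ring carries a chlorobenzyl group, far from the moving atoms. I set that end aside.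

The drawing leaves me with questions. Do the partners start apart? How far has H6 travelled at the transition state? Does H3 stay on N3, or does it go over to O7? Does H6 fully leave the metal? Do the ions drift apart?

I take the first minimum. At the start the two drawn molecules make up one complex.

I move on to the transition state and follow H6. C4-H6 is 1.61 Å at the transition state, and Mn6-H6 is 1.68 Å at the saddle point. The angle Mn6-H6-C4 is 146° at the saddle. I turn to H3. O7···H3 stands at 1.95 Å at the saddle point. N3-H3 comes to 1.03 Å in the transition state. I check the carbonyl. O7-C4 is 1.24 Å in the transition state. I check the pincer too. Mn6-N3 is 2.14 Å in the transition structure. Mn6-P1 is 2.27 Å in the transition structure, and at the saddle point Mn6-P8 measures 2.27 Å.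

I reach the second minimum, where O7 is an alkoxide oxygen and the metal a cation. At the end H6 still bridges to Mn6, though no bond is drawn. At the end H3 is still on N3 and holds O7, and the two ions lie together as a pair. No bond lengths are given for the start and the end, as too few were checked.

Now I want the energies. OrbMol v2 was fitted to ωB97M-V/def2-TZVPD; a small network trained at this level on similar steps corrected its electronic energies. The complex was computed as a singlet at all three points. Gas-phase electronic energy is meant, measured from the first minimum. From the first minimum to the transition state I get a 7.1 kcal/mol barrier. Only one starting conformer and arrangement of the partners was followed. The second minimum sits 2.8 kcal/mol above the first. The electronic energies hold no zero-point energy, and a hydrogen moves in this step. The remaining steps of the cycle were left out.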